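Exam question: in the step `COC(OC)[C:8]#[N+:7][CH-:4]/[C:1](C)=[N:5]/C>>COC(OC)[c:8]1[n:5](C)[c:1](C)[cH:4][n:7]1`, which bonds change between the labelled atoms, and how high is the barrier?

As drawn, from left to right, this step is a ring closure of a C-imidoyl nitrile ylide to an imidazole.

The reactant is an open chain of five reacting atoms: C8, N7, C4, C1 and N5. At one end, C8 carries a dimethoxymethyl group, a carbon that holds one hydrogen and two methoxy groups. C8 has no other substituent, and a triple bond joins it to N7. N7 carries the formal positive charge and has no substituent of its own. Its next neighbour, C4, carries the formal negative charge and one hydrogen. A single bond joins C4 to C1, and C1 bears a methyl group. A double bond joins C1 to N5, the other end of the chain, and N5 bears a methyl group as well.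

The two ends of the chain are C8 and N5, and C8-N5 is the one bond that forms. No bond breaks. Three further bonds change their order, as a drawing of the product with alternating single and double bonds makes plain. C8-N7 drops to a double bond. C1-N5 drops to a single bond. C4-C1 rises to a double bond.

The product, `COC(OC)[c:8]1[n:7][cH:4][c:1](C)[n:5]1C`, is new in its five-membered ring, closed by C8-N5, and it carries no formal charges. In this ring, C8 bears the dimethoxymethyl group and stands between the two nitrogen atoms; N5 bears its methyl group and has three ring and substituent bonds to carbon; N7 bears no substituent; C4 bears its hydrogen; and C1 bears its methyl group.

Counted from the reactant at its lowest located minimum; in this class one molecule passes through the saddle point; all at B3LYP-D3(BJ)/def2-SVP, geometries and harmonic frequencies too, as an ideal gas at 298.15 K and 1 atm. Added here are the changes in zero-point energy and thermal enthalpy and the entropy term, which is minus the temperature times the change in entropy. 3.6 kcal/mol in electronic energy, 4.1 kcal/mol in free energy: a correction of +0.5 kcal/mol. One molecule keeps its translation and nearly all its rotation: the entropy term alone comes to +1.2 kcal/mol. Over 43 counted reactions of the class: a median of +0.7 kcal/mol, +0.2 kcal/mol to +1.1 kcal/mol for four in five; here it lies inside that range. For a further reaction of the class: its electronic barrier plus 0.7 kcal/mol, margin 0.5 kcal/mol: enough in at least four of five counted reactions. Here: 3.6 kcal/mol plus 0.7 kcal/mol makes 4.3 kcal/mol, against 4.1 kcal/mol computed: 0.2 kcal/mol apart, inside the margin.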